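`C[C:3]1=[C:9](N)[C@H:6]([O:2]O)C1`

Read from the drawing, C3 bears a methyl group, C9 an amino group, and C6 a hydrogen and a hydroperoxy group attached through O2: `C[C:3]1=[C:9](N)[C@H:6]([O:2]O)C1>>C[C@:3]1([O:2]O)C[CH:6]=[C:9]1N`. The class of this step gathers steps that start from one molecule, drawn from two public data sets and recomputed alike, in each of which, as here, a carbon-oxygen bond forms, a carbon-oxygen bond breaks, a carbon-carbon single bond becomes a double bond and a carbon-carbon double bond becomes a single bond. The sorting looks at the changing bonds and at which of them share an atom, at nothing beyond in the molecule; the members hold up to 10 non-hydrogen atoms. The reactant is a cyclobutene whose double bond joins C3 and C9, with C6 bonded to C9 and a ring methylene carbon linking C6 to C3. The three carbons C3, C9 and C6 form a chain within the ring, and the amino group stands on its central atom. C6 is the stereocentre of the reactant. Of the two oxygens of the hydroperoxy group, O2 is the one that changes its carbon partner; the outer oxygen carries the hydrogen. C6-O2 breaks and C3-O2 forms, while C3-C9 drops to a single bond and C6-C9 rises to a double bond. At the saddle point, O2, C3, C9 and C6 form a ring of four atoms. The product is a cyclobutene with its new double bond between C6 and C9, which makes the amino group part of an enamine, and C6 now bears a single hydrogen as a vinylic carbon. C3 is the new stereocentre, bearing the methyl and hydroperoxy groups on a ring carbon with no hydrogen. Barriers from the minimum at the reactant end of the path, in electronic energy, in the gas phase, on geometries optimised at B3LYP-D3(BJ)/def2-SVP. 56.8 kcal/mol at B3LYP/def2-SVP, 56.6 kcal/mol at B3LYP-D3(BJ)/def2-SVP: this step's barrier moves by -0.2 kcal/mol between the two. Its class, 302 steps computed alike, has a median of -0.4 kcal/mol for that change, with eight of ten from -1.1 kcal/mol to +0.2 kcal/mol: this step lies inside that span. A small median move, -0.4 kcal/mol: the allowance is what to mind; what carries over to a next step computed alike is the barrier at B3LYP/def2-SVP plus the class's median, with an allowance of 0.7 kcal/mol, as an estimate of the barrier at B3LYP-D3(BJ)/def2-SVP: in the class itself that held for eight of ten or more of the steps. Left as it stands, this step's 56.8 kcal/mol at B3LYP/def2-SVP lies 0.2 kcal/mol from its barrier at B3LYP-D3(BJ)/def2-SVP; the class's median added gives a sum of 56.4 kcal/mol, 0.2 kcal/mol away: within the allowance. The 302 steps counted include this step.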